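`N#Cc1ccc([C:8]#[N+:1][N-:4][C:5]2=[C:6]([CH3:2])CCC2)cc1`

The bonds to make and break here are H2-C8, which forms, and H2-C2, which breaks, and you can read both off the reaction as drawn: `N#Cc1ccc([C:8]#[N+:1][N-:4][C:5]2=[C:6]([CH3:2])CCC2)cc1>>N#Cc1ccc(/[CH:8]=[N:1]/[N:4]=[C:5]2/CCC[C:6]2=[CH2:2])cc1`. The step drawn here, read from left to right, is a [1,6] shift of hydrogen from a methyl group, cis to the dipole on the far carbon of the vinyl group, to the nitrile carbon of an N-vinyl nitrile imine, giving an azine. This shift is one of two rival steps of this nitrile imine, and this calculation does not show it to beat the other, ring closure to a 4H-pyrazole.

What do you have on the left? The reactant `[CH3:2][C:6]1=[C:5]([N-:4][N+:1]#[C:8]c2ccc(C#N)cc2)CCC1` is a nitrile imine, drawn with a triple bond N1-C8, a formal plus charge on N1 and a formal minus charge on N4. Which carbon gives up the hydrogen? It is C2, a methyl carbon attached to C6, and H2 is one of its three hydrogens. Where does H2 end up? It ends up on C8, the carbon that bears a benzene ring with a cyano group para to it. C8 has no hydrogen on the left and one on the right. The carbon-carbon double bond of the reactant lies in a ring of five carbons.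

What do you have on the right? The product `[CH2:2]=[C:6]1CCC/[C:5]1=[N:4]/[N:1]=[CH:8]/c1ccc(C#N)cc1` is an azine, drawn with no formal charges. What becomes of the other bonds? N1-C8 goes from a triple bond to a double bond. C5-N4 rises to a double bond. C6-C5 drops to a single bond. C2-C6 rises to a double bond, which leaves C2 as a terminal methylene carbon with two hydrogens, outside the ring.

A reaction energy here is the product side's energy less the reactant side's, taken between the reactant and the product, each at its lowest located minimum; throughout this class one molecule becomes another; geometries, harmonic frequencies and energies are all computed at B3LYP-D3(BJ)/def2-SVP in the gas phase. In electronic energy the reaction energy is -20.9 kcal/mol, with zero-point energy -20.1 kcal/mol: this step's correction comes to +0.8 kcal/mol. Every vibration keeps some energy even at absolute zero, its zero-point energy, and the correction is the change of that energy; as many molecules leave as entered, and what changes is how stiff the vibrations are. Over all 17,607 computed steps in which one molecule becomes another, whatever their class, none larger than 26 non-hydrogen atoms, 0.0 kcal/mol is the median correction, and from -0.9 kcal/mol to +1.9 kcal/mol lie four in five; where no class is known, the rule by the count of molecules adds nothing to the electronic reaction energy; keep a margin of 1.9 kcal/mol. The 99 steps counted for this class have their median correction at +0.7 kcal/mol, and four in five of the corrections lie between +0.3 kcal/mol and +1.0 kcal/mol; the step told here stands inside that range. On a further step of the class the estimate of the reaction energy with zero-point energy is its electronic reaction energy plus 0.7 kcal/mol, with a margin of 0.4 kcal/mol, and at least four in five of the counted corrections lie that near the median; both margins are on the correction between the two kinds of energy, neither on the level's own error; a class whose margin is over half of its median (0.4 kcal/mol on 0.7 kcal/mol) settles the correction's sign in four cases of five and leaves its size between +0.3 kcal/mol and +1.0 kcal/mol: the sign carries over, the amount does not. Worked on this step, the rule by the count of molecules keeps -20.9 kcal/mol; the calculation has -20.1 kcal/mol; the two lie 0.8 kcal/mol apart, inside the count's margin of 1.9 kcal/mol. By the class's rule the estimate is -20.9 kcal/mol plus 0.7 kcal/mol, or -20.2 kcal/mol: a gap of 0.1 kcal/mol to the computed -20.1 kcal/mol, inside that rule's margin of 0.4 kcal/mol; here the class's rule comes nearer. This step's electronic reaction energy is better taken from ωB97M-V/def2-TZVP, which on the same geometries gives -28.9 kcal/mol.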